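`N#CC[N:4]=[N+:7]=[N-:6].C[C:1](C)=[CH2:3]>>C[C:1]1(C)[N:6]=[N:7][N:4](CC#N)[CH2:3]1`

`N#CC[N:4]=[N+:7]=[N-:6].CO[C:1](C)=[CH2:3]>>CO[C@:1]1(C)[N:6]=[N:7][N:4](CC#N)[CH2:3]1`

One class holds both reactions shown: taken from left to right as drawn, either one is a 1,3-dipolar cycloaddition of an azide to an alkene.

Both reactions start from the same azide: a chain of three nitrogens, N4, N7 and N6, with a cyanomethyl group on N4 and nothing on N6. Each left-hand side also holds an alkene with a methylene end, C3, doubly bonded to C1. On the right-hand side of each reaction stands a single molecule, a five-membered ring made of N4, N7, N6, C1 and C3. Two bonds are new there: N4-C3 forms between the cyanomethyl-bearing nitrogen and the methylene carbon, and N6-C1 forms between the far end of the azide and the substituted alkene carbon. C3-C1 drops to a single bond, and N4-N7 drops to a single bond. The formal charges on N7 and N6 are gone from the right-hand side. C1 carries two methyl groups in the methyl member; in the methoxy member, one of these is replaced by a methoxy group, attached through its oxygen. That group sits directly on C1, an atom whose bonds change, on both sides: on the alkene carbon at the left, and on the ring carbon bonded to N6 at the right.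

Only the kind of energy changes; level and medium stay B3LYP-D3(BJ)/def2-SVP and the gas phase; which member has the lower, that is the more negative, reaction energy is said only for differences above 1.0 kcal/mol; both reaction energies are defined alike: the difference between the separate, relaxed molecules of the two sides, with the left-hand side subtracted; the same structures, optimised at B3LYP-D3(BJ)/def2-SVP, are used for both kinds of energy, and the harmonic frequencies come from that level; a molecule's zero-point-corrected energy takes in, beside the electronic energy, the energy that its harmonic vibrations keep at absolute zero.

The methyl member's reaction energy in electronic energy amounts to -31.8 kcal/mol, the methoxy member's to -28.3 kcal/mol; the methyl member's reaction energy is the lower of the two, by 3.5 kcal/mol.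

For the reaction energy in the zero-point-corrected energy the calculation returns -27.5 kcal/mol for the methyl member and -24.6 kcal/mol for the methoxy member; the difference comes to 2.9 kcal/mol, and the lower value belongs to the methyl member.

On paper, the methoxy member's reaction forwards and the methyl member's backwards add up to an exchange, whose energy is the methoxy member's reaction energy less the methyl member's.

From electronic energy to the zero-point-corrected energy, +4.3 kcal/mol is the shift of the methyl member's reaction energy and +3.7 kcal/mol that of the methoxy member's; the difference was +3.5 kcal/mol and becomes +2.9 kcal/mol: a change of 0.6 kcal/mol.

Within the class (490 counted pairs from 505 reactions), the median shift of a reaction energy is 4.1 kcal/mol in size, the median change of a difference 0.2 kcal/mol; eight in ten differences change by 0.4 kcal/mol or less; ranking is possible in electronic energy for 350 pairs: in the zero-point-corrected energy the ranking comes out the same in 336, opposite in none, too close to call in 14; that count includes this pair.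

On a further pair from this class, take the difference as it stands in electronic energy and use that value in the zero-point-corrected energy: eight pairs out of ten stay within 0.4 kcal/mol; the ranking is kept in 336 of 350 ranked pairs; one reaction energy alone shifts by 4.1 kcal/mol in the median, at least double the 0.2 kcal/mol of a difference; agreement between the two settings is counted; the accuracy of the harmonic treatment is a separate matter.

In this pair the difference changes by 0.6 kcal/mol, outside the rule's 0.4 kcal/mol; and the methyl member keeps the lower reaction energy from electronic energy to the zero-point-corrected energy.

How often such an estimate holds was counted on some computed cases of the class; for further cases it may hold less often.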